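`CS[C:4](=[S:6])[O:8][CH2:9][CH2:2]C1CC1>>CS[C:4]([SH:6])=[O:8].C1CC1[CH:2]=[CH2:9]`

`CS[C:4](=[S:6])[O:8][CH2:9][CH2:2]CC#N>>CS[C:4]([SH:6])=[O:8].N#CC[CH:2]=[CH2:9]`

Taken from left to right as drawn, each of the two reactions is a Chugaev elimination.

Same in both: the left-hand side is a single molecule whose C4 carries a methylthio group, the doubly bonded sulfur S6 and the oxygen O8, and O8 is joined through C9 to C2. Also the same: the right-hand side is two molecules, and one of them is `CSC(=O)S` in each case. The second molecule on the right is an alkene: `C=CC1CC1` for the cyclopropyl member, `C=CCC#N` for the cyanomethyl member.

Bond changes, for both members, left to right: H2-S6 forms, H2-C2 breaks, C9-O8 breaks. C2-C9 rises to a double bond, O8-C4 rises to a double bond, and C4-S6 drops to a single bond.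

The one changed group sits directly on C2, an atom whose bonds change. On the left, C2 shares it with H2 and C9; on the right, C2 is the alkene carbon double-bonded to C9, and the group is still attached there. In the cyclopropyl member, a carbon of the three-membered ring is the atom bonded to C2. In the cyanomethyl member, a methylene carbon is bonded to C2, and the cyano group hangs on that methylene carbon, one atom away from C2.

The reaction energies compared come from the single level B3LYP-D3(BJ)/def2-SVP, for the gas phase; the same structures, optimised at B3LYP-D3(BJ)/def2-SVP, are used for both kinds of energy, and the harmonic frequencies come from that level; one definition serves both members: right-hand side less left-hand side, taken between the separate, relaxed molecules of the two sides; reaction energies are ranked with their signs, the more negative being the lower, and not ranked at 1.0 kcal/mol or less apart; a molecule's zero-point-corrected energy takes in, beside the electronic energy, the energy that its harmonic vibrations keep at absolute zero.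

In electronic energy, 13.0 kcal/mol is computed as the reaction energy of the cyclopropyl member, 16.0 kcal/mol as that of the cyanomethyl member; the two differ by 3.0 kcal/mol, with the cyclopropyl member the lower.

The cyclopropyl member has a reaction energy of 7.6 kcal/mol in the zero-point-corrected energy, the cyanomethyl member one of 10.6 kcal/mol; the cyclopropyl member's reaction energy is the lower of the two, by 3.0 kcal/mol.

Run the cyanomethyl member's reaction forwards and the cyclopropyl member's backwards, on paper: the energy of that exchange is the cyanomethyl member's reaction energy less the cyclopropyl member's.

The cyclopropyl member's reaction energy shifts by -5.4 kcal/mol between electronic energy and the zero-point-corrected energy; the cyanomethyl member's shifts by -5.4 kcal/mol; the difference is +3.0 kcal/mol both times: unchanged to the tenth.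

Within the class (124 counted pairs from 141 reactions), by size, reaction energies shift by 5.1 kcal/mol in the median and differences change by 0.2 kcal/mol; eight in ten differences change by no more than 0.4 kcal/mol; for the 96 pairs that can be ranked in electronic energy, the ranking in the zero-point-corrected energy is the same in 94, reversed in none and too close to call in 2; this pair was itself counted for the class.

On a further pair from this class, carry the difference in electronic energy over unchanged; eight times out of ten the difference in the zero-point-corrected energy lies within 0.4 kcal/mol of that; the ranking is kept in 94 of 96 ranked pairs; a difference changes by 0.2 kcal/mol in the median, a reaction energy on its own shifts by 5.1 kcal/mol: at least twice as much; the accuracy of the harmonic treatment is not what these counts test.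

The rule holds exactly here: the difference is the same to the tenth at both settings; the ranking is the same both times: the cyclopropyl member lies lower in electronic energy and in the zero-point-corrected energy.

How often such an estimate holds was counted on some computed cases of the class; for further cases it may hold less often.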